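Look at the drawing with me: `CN(CC[N:1](C)[C@H]1CC(=O)NC1=O)[C@@H]1CC(=O)NC1=O.[CH3:4][Cl:6]>>CN(CC[N+:1](C)([C@H]1CC(=O)NC1=O)[CH3:4])[C@@H]1CC(=O)NC1=O.[Cl-:6]`. What sits on N1? A methyl group, a two-carbon chain and a ring carbon, and that ring carbon stands next to a carbonyl carbon. The ring has five atoms, and two carbonyl groups flank its nitrogen. The other end of the chain holds a matching nitrogen, unchanged on the right of the drawing. And C4? It carries three hydrogens and Cl6. On the right, N1 has four carbon neighbours and a formal positive charge, and Cl6 stands alone as an anion. Which bonds change? N1-C4 forms and C4-Cl6 breaks. The change drawn is a displacement of halide from an alkyl halide by a tertiary amine.

So how high does the barrier lie? And what does that word mean here: which kind of energy, counted from which zero? Fix the convention now: gas-phase electronic energy is meant, counted from the separate molecules, save where noted. The neural network potential OrbMol v2 supplied both energies and geometries. On that footing, this step has a barrier of 26.0 kcal/mol in electronic energy above the separate molecules. The path was traced from a single initial conformer.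

What happens when you leave the bare electronic energy? Turn to free energy, and mind how its low modes are treated. In that treatment each vibration's entropy lies between that of a harmonic oscillator and that of a free rotor, the softer vibrations lying closer to the rotor, while zero-point energy and enthalpy stay harmonic. The same saddle point now carries a barrier of 40.0 kcal/mol in free energy (298 K, 1 atm, low modes treated after Grimme) above the isolated molecules. In free energy, the barrier from the separated molecules stands 14.0 kcal/mol higher than in electronic energy.

Where else can you place the zero? The saddle point also carries a barrier of 32.2 kcal/mol in electronic energy above the complex of the two partners. Counting from the complex of both partners instead of the separate molecules adds 6.2 kcal/mol to the electronic barrier. In free energy, the same saddle point carries a barrier of 35.1 kcal/mol in free energy above the complex of the two partners. The potential approximates ωB97M-V/def2-TZVPD.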